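Notes to self on the cycloaddition of `Fc1ccc([C:5]#[N+:2][O-:7])cc1` with `C[C:1](C)=[CH2:6]`, giving `C[C:1]1(C)[C:5](c2ccc(F)cc2)=[N:2][O:7][CH2:6]1`.

Start with what sits on the reacting atoms. In the first partner, C5 carries the fluorophenyl ring and is drawn with a triple bond to N2; N2 has the formal positive charge, and O7 at the end of the chain has the formal negative one. The fluorine is para to C5, on the other side of the ring. In the alkene, C1 carries both methyl groups, while C6 is a plain methylene end. The two alkene carbons are therefore differently substituted, and the product tells which goes where. C1, with its two methyl groups, ends up bonded to C5. The methylene C6 ends up bonded to O7.

Bond bookkeeping from the drawings: C5-C1 forms and O7-C6 forms. C5-N2 drops to a double bond. C1-C6 drops to a single bond. The product ring as drawn has five members, and the reacting atoms form a ring of five atoms at the transition state as well.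

Questions to carry along the path. Where in the stretch of bond change does the transition state lie? Do the bonds change in one go or in separate stages? How long are the two new bonds at each point I look at, and what does it cost in energy to stand there?

Conventions, said once: the bond orders are of Wiberg's kind, in the IAO basis and the charges are IAO charges. Also, what follows is electronic energy at B3LYP-D3(BJ)/def2-SVP in the gas phase wherever nothing else is named, with each barrier counted from the complex of the two partners.

Walking from the reactant end, look at the two gaps that have to close, the carbon-carbon one and the oxygen-carbon one. In the calculation, at 25% of the stretch of the path in which the bonds change the electronic energy at B3LYP-D3(BJ)/def2-SVP in the gas phase is 19.1 kcal/mol above the complex of the two partners, with C5-C1 at 2.35 Å (bond order 0.18), O7-C6 at 2.32 Å (0.17).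

Where is the top of the hill? The computed path says that the transition state comes at 35% of the stretch of the path in which the bonds change, and judged by how far the bond changes have come, the transition state is early. On the shape question, along the path the bonds change in one stage.

Next thing to look at is the middle of the stretch, again with an eye on the same two contacts and on the energy. There, at 50% of the stretch of the path in which the bonds change the electronic energy at B3LYP-D3(BJ)/def2-SVP in the gas phase is 17.4 kcal/mol above the complex of the two partners, with C5-C1 at 2.06 Å (bond order 0.49), O7-C6 at 2.09 Å (0.45). For each new bond there is also a midpoint of its own: C5-C1 reaches half of its change at 49% of the stretch of the path in which the bonds change, and O7-C6 reaches half of its change at 53% of that stretch.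

That leaves the height of the climb. The path's own saddle point corresponds to a barrier of 20.3 kcal/mol in electronic energy above the complex of the two partners at B3LYP-D3(BJ)/def2-SVP in the gas phase. A single-point energy on the same geometries yields a barrier of 22.4 kcal/mol in electronic energy above the complex of the two partners at ωB97M-V/def2-TZVP//B3LYP-D3(BJ)/def2-SVP in the gas phase.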